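What barrier does the step `C=C(C)[N+:8](N)([O-:3])[CH2:1]O>>C=C(C)[N:8](N)[O:3][CH2:1]O` have when it is worked out in two ways, and where does it stand among steps of its kind?

C1-O3 has to be made and C1-N8 has to be broken. The steps of one class all share one pattern of changing bonds between the same elements; in this step a carbon-oxygen bond forms and a carbon-nitrogen bond breaks; the members are steps that start from one molecule, taken from a public data set and computed anew. Membership goes by the changing bonds and by which of them share an atom, not by what else the molecule bears; the largest member has 10 non-hydrogen atoms.

Look at the reactant atom by atom. It is one neutral molecule that holds two formal charges: plus on N8 and minus on O3. N8 carries four substituents: O3, C1, an amino group and an alkenyl group. The alkenyl group is attached to N8 through a carbon that also bears a methyl group and is double-bonded to a terminal methylene. O3 is bonded to N8 alone and bears no hydrogen. C1 is a methylene carbon with a hydroxyl group on it, and its one bond to nitrogen is the bond to N8. O3 and C1 are both neighbours of N8, and C1 changes partner from N8 to O3. What is new in the product is C1-O3: O3 now stands between N8 and C1, C1 bears two oxygens, and N8 bears three substituents, with neither N8 nor O3 charged.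

Geometries from B3LYP-D3(BJ)/def2-SVP; on them electronic energies in the gas phase, barriers from the minimum at the reactant end of the path. Between B3LYP/def2-SVP and B3LYP-D3(BJ)/def2-SVP this step's barrier moves by +1.3 kcal/mol: from 50.8 kcal/mol to 52.1 kcal/mol. In its class, 145 steps computed alike, the same change comes to +0.8 kcal/mol in the median and to between +0.2 kcal/mol and +1.2 kcal/mol in eight of ten: this step lies over the upper end of that span. For a next step of this class computed alike, add the class's median to its barrier at B3LYP/def2-SVP and allow 0.6 kcal/mol either way for the barrier at B3LYP-D3(BJ)/def2-SVP: the sum lay that near in eight of ten or more of the steps counted. With nothing added this step's barriers at B3LYP/def2-SVP and at B3LYP-D3(BJ)/def2-SVP lie 1.3 kcal/mol apart; with the median added the sum reads 51.6 kcal/mol and misses by 0.5 kcal/mol: within the allowance; the allowance is the greater distance from the median to an end of the span, so a step past the end nearer the median may still lie within it. This step is one of the 145 steps counted.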